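What does "the barrier" of this step mean, given that one saddle point can be quoted as several correct numbers?

Read off the drawing `c1c(c[n:7]c2c1c(-c1[nH]c(S(=O)(=O)C)nn1)ccc2)Br.[Br:9][CH2:6]C=C>>C(=C)[CH2:6][n+:7]1cc(Br)cc2c(cccc12)-c1nnc(S(C)(=O)=O)[nH]1.[Br-:9]`, N7 is a ring nitrogen with no substituent, flanked by a ring carbon bearing hydrogen and by a fusion carbon. The ring bromine stands on the carbon next to that hydrogen-bearing carbon, and a triazole ring with a methylsulfonyl group sits on the other ring of the fused system. C6 is a methylene carbon joined to Br9 and to a vinyl group. N7-C6 forms and C6-Br9 breaks, and in the product N7 carries a formal positive charge beside a free bromide ion. What happens here is an SN2 attack on an alkyl halide by a pyridine-type nitrogen.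

How high is the saddle point of this step, in which kind of energy, and counted from which zero? Any energy needs a convention; here that is the setting: gas-phase electronic energy, with barriers counted from the separated molecules, unless noted. The source of the energies and coordinates is the neural network potential OrbMol v2. The calculation gives the step a 30.6 kcal/mol barrier, in electronic energy, above the separated molecules. The path began from one starting conformer.

The next kind of energy to consider is free energy. The treatment of low modes after Grimme gives each vibration an entropy between that of a harmonic oscillator and that of a free rotor, closer to the rotor the softer the vibration, while zero-point energy and enthalpy stay harmonic. In this treatment the step has a 44.8 kcal/mol barrier, in free energy (low modes after Grimme, at 298 K and 1 atm), above the isolated molecules. On the scale of free energy, the barrier counted from the separate molecules is 14.2 kcal/mol higher than in electronic energy.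

What changes if the two partners are taken as one pair, and the count begins there? The same saddle point then carries a 37.1 kcal/mol barrier, in electronic energy, above the two partners' complex. Counting from the complex of the two partners instead of the separate molecules adds 6.5 kcal/mol to the electronic barrier. In free energy the saddle point carries a 38.1 kcal/mol barrier, in free energy, above the partners' complex. The potential stands in for ωB97M-V with def2-TZVPD.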